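`c1ccc(-[c:8]2nc[cH:2][n:3][n:5]2)cc1.C[C:4]#[C:9]C=O`

On the left of the drawing, a phenyl group sits on C8 of the triazine, C2 beside N3 carries one hydrogen, and the alkyne carbons carry a methyl group on C4 and an aldehyde group on C9: `c1ccc(-[c:8]2nc[cH:2][n:3][n:5]2)cc1.C[C:4]#[C:9]C=O>>C[c:4]1[cH:2]cn[c:8](-c2ccccc2)[c:9]1C=O.[N:3]#[N:5]`. The step drawn here, read from left to right, is a Diels-Alder reaction of a triazine or pyridazine with an alkyne in which dinitrogen leaves in the same kinetic step. From the saddle point the path followed at this level leads down to the aromatic ring and dinitrogen and passes the bicyclic adduct's geometry without stopping at a minimum. The triazine is a six-membered ring of three nitrogens and three carbons. C8 and C2 lie opposite each other in it, with N5 and N3 between them on one side and an unlabelled nitrogen and an unlabelled carbon, bearing a hydrogen, on the other. The partner is a chain of four carbons with its triple bond in the middle, between C4 and C9. Two new bonds join the two molecules: C8-C9 forms and C2-C4 forms. Two ring bonds of the triazine break, C8-N5 and N3-C2, so N5 and N3 are cut out of the ring as a pair. The N5-N3 bond rises to a triple bond, and that pair leaves as dinitrogen. The C9-C4 bond drops from a triple bond to a bond of the new ring. The ring product is a pyridine, a six-membered ring of one nitrogen and five carbons. Three neighbouring ring carbons, C8, C9 and C4, now carry the phenyl, aldehyde and methyl groups in that order. C2 sits next to C4 with its hydrogen, and the unlabelled carbon and nitrogen close the ring back to C8. The geometries come from B3LYP-D3(BJ)/def2-SVP and stay the same at both levels; by reaction energy is meant the difference between the separate, relaxed molecules of the two sides; the comparison is of electronic energies in the gas phase. For this step the calculation gives a reaction energy of -88.1 kcal/mol at B3LYP/def2-SVP and of -94.0 kcal/mol at B3LYP-D3(BJ)/def2-SVP, a shift of -5.9 kcal/mol. For this class (156 counted steps), shifts run from -5.6 kcal/mol to -2.8 kcal/mol in eight cases of ten, with a median of -3.9 kcal/mol; this step is among those counted and lies under that span. For a further step of this class, take 3.9 kcal/mol off the value at B3LYP/def2-SVP, and the result estimates that step's reaction energy at B3LYP-D3(BJ)/def2-SVP, with a margin of 1.7 kcal/mol, that span's farthest reach from its median; the margin tells how well the one level can stand in for the other in this class, not how accurate either is. This step by the rule: -88.1 kcal/mol less 3.9 kcal/mol comes to -92.0 kcal/mol; the calculation at B3LYP-D3(BJ)/def2-SVP has -94.0 kcal/mol, 2.0 kcal/mol away, outside the margin.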